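A: The forecaster saw only the drawn structures, the bonds that change, the method and the medium. It saw no energy, no distance and no bond order. The step is `C=[CH:6][C:9](=O)/[N:3]=[C:2](\C)O>>C=[CH:6][C:2](C)(O)[N:3]=[C:9]=O`.

B: Read it off for me.

A: In `C=[CH:6][C:9](=O)/[N:3]=[C:2](\C)O` the vinyl carbon C6 sits on C9, the carbon that carries the carbonyl oxygen and N3. In `C=[CH:6][C:2](C)(O)[N:3]=[C:9]=O` C6 sits on C2, next to the methyl group, the hydroxyl group and N3. C9-C6 breaks and C2-C6 forms. N3 stays bonded to both carbons throughout, so the reacting atoms C6, C9, N3 and C2 make a ring of four.

B: What did the forecaster make of that ring?

A: The forecaster reasoned that a shift of a carbon group through so small a cycle should be costly. It thought that a vinyl group should migrate with greater ease than a saturated group, since its pi system could spread charge at the bridging carbon. It reasoned that the two termini would be polarised in a helpful way, yet it expected no dramatic relief for the barrier.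

B: And the geometry at the saddle point?

A: The forecaster judged the overall energy change to be small, so it expected a central transition state with the two bonds in balance. It expected both C9-C6 and C2-C6 to be stretched, and it guessed that C9-C6 would be the shorter of the two. It reasoned that a vinyl group on a carbonyl carbon should be gripped more tightly than one on a carbon becoming tetrahedral.

B: Then the geometry. Where is the new bond?

A: The optimised saddle point has a C2-C6 distance of 1.99 Å at the transition state. The forecast of 2.10 Å for C2-C6 was 0.11 Å too long, which counts as a hit.

B: What of the bond being given up?

A: It starts with a C9-C6 distance of 1.49 Å at the reactant end of the path, and the saddle point shows a C9-C6 distance of 1.80 Å at the transition state. On this distance, the forecast of 2.00 Å for C9-C6 was 0.20 Å too long.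

B: How far have the two bonds come?

A: A word on terms: by bond order is meant the Wiberg bond order in the IAO basis, by charge the IAO charge. By that count C2-C6 has made 42% of its change in bond order at the transition state, and C9-C6 has made 47% of its change in bond order. Along the path C9-C6 and C2-C6 change together. As for the place of the saddle point, the blind forecast that the transition state would be central holds: the saddle point is central.

B: That leaves the height. What is the convention?

A: For the energies, what follows is electronic energy at B3LYP-D3(BJ)/def2-SVP in the gas phase wherever nothing else is named, with each barrier counted from the minimum at the reactant end of the path. The climb through the ring of four atoms comes out as a 67.7 kcal/mol barrier in electronic energy above the minimum at the reactant end of the path at B3LYP-D3(BJ)/def2-SVP in the gas phase. The blind forecast of 47.0 kcal/mol for the barrier in electronic energy above the minimum at the reactant end of the path at B3LYP-D3(BJ)/def2-SVP in the gas phase was 20.7 kcal/mol too low.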